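`CS(=O)(=O)c1cccc(-c2ccc(-c3cnc4c(-c5nnn[nH]5)cnn4[c:2]3[CH:4]3[CH2:5][CH2:3][CH2:1][CH2:7][CH2:6]3)cc2)c1`

The molecule is a chain of rings joined by single bonds around a fused core. A pyrazole and a pyrimidine share an edge through a bridgehead nitrogen, and this bicycle carries everything else. A tetrazole hangs from the pyrazole carbon next to the fusion. A benzene ring on the pyrimidine carbon beside C2 leads, through its para position, to another benzene ring, which bears a methylsulfonyl group meta to that link. C2, the pyrimidine carbon bonded to the bridgehead nitrogen, carries a cyclohexane ring through C4.

`CS(=O)(=O)c1cccc(-c2ccc(-c3cnc4c(-c5nnn[nH]5)cnn4[c:2]3[CH:4]3[CH2:5][CH2:3][CH2:1][CH2:7][CH2:6]3)cc2)c1`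

The moving part is that cyclohexane: the path C4-C5-C3-C1-C7-C6 runs round the ring and returns to C4, the only ring atom with a substituent. The step is a cyclohexane ring leaving its chair. C2 on C4 is equatorial in the starting chair.

The forecaster took the ring for a plain cyclohexane with a single substituent and let the parent ring's inversion energetics set the scale. Leaving the chair, it reasoned, forces the torsions around C3, C1, C7 and C6 towards eclipsing at a half-chair-like crest, after which the ring relaxes into a flexible twist-boat that keeps some torsional strain and some cross-ring hydrogen contact. With no axial penalty to release, it treated the starting chair as the comfortable reference. It saw C2 flanked by the pyrazole's ring nitrogen and by the bulky biaryl group, which probably holds the methine hydrogen on C4 near the aromatic plane and presses against C5 and C6. A twist-boat can give C2 an isoclinal position, paying a little gauche contact while relieving some ortho pressure, and it judged that these effects nearly cancel. The crest can be reached by flattening the far side of the ring around C1, C3 and C7, leaving C4 little disturbed, and it placed the barrier only marginally above the parent value. The sulfone, tetrazole and biaryl units it set aside as spectators, apart from small dispersion changes.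

The calculation follows the same ring from start to end, with every bond kept as drawn. Energies are electronic, for the gas phase, and a barrier counts from the starting minimum. The numbers come from OrbMol v2, a neural network potential that learned from ωB97M-V/def2-TZVPD calculations; only one starting conformer was followed. The two minima are a chair and a boat-like form. The path opens with a climb of 9.4 kcal/mol to the saddle point. On the barrier the forecaster said 10.8 kcal/mol, which is 1.4 kcal/mol too high. The second minimum sits 5.7 kcal/mol above the first. The forecast of 5.9 kcal/mol for end minus start was 0.2 kcal/mol too high. The profile also holds a return barrier of 3.7 kcal/mol. The total pucker of the ring moves from 0.58 Å through 0.58 Å at the saddle point to 0.76 Å. Other ways out of this chair, and the other chair, were not computed.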